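`Cl[C:6]#[N+:8][O-:4].COC(=O)[C:9]#[C:7]c1ccccc1`

Five atoms form the ring in which the bonds change: C6, N8 and O4 from one molecule, C9 and C7 from the other. Trust nothing yet; read the drawing. The reaction as drawn is `Cl[C:6]#[N+:8][O-:4].COC(=O)[C:9]#[C:7]c1ccccc1>>COC(=O)[c:9]1[c:6](Cl)[n:8][o:4][c:7]1-c1ccccc1`. As drawn, from left to right, this step is a 1,3-dipolar cycloaddition of a nitrile oxide to an alkyne.

In `Cl[C:6]#[N+:8][O-:4]`, C6 carries the chlorine and a triple bond to N8; N8 carries the positive formal charge, and O4, bonded to N8, the negative one. In `COC(=O)[C:9]#[C:7]c1ccccc1`, C9 carries the ester group and C7 the phenyl ring, and a triple bond joins the two carbons. The drawing asks for two new bonds, C6-C9 and O4-C7, and it places the chlorine and the ester group on neighbouring ring atoms of `COC(=O)[c:9]1[c:6](Cl)[n:8][o:4][c:7]1-c1ccccc1`, with the phenyl ring on the carbon next to O4. The three old links, C6-N8, N8-O4 and C9-C7, stay in that ring as bonds between the same atoms.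

Nothing in the drawing gives a height or a sequence. The height of the climb, the place of the transition state and the order of the bonds stay open. What do the coming figures stand for? What follows is electronic energy at B3LYP-D3(BJ)/def2-SVP in the gas phase wherever nothing else is named, with each barrier counted from the complex of the two partners. The bond orders are of Wiberg's kind, in the IAO basis and the charges are IAO charges.

Now the pairs C6 and C9, O4 and C7. How far apart do they stand at the opening of the stretch? At 1% of the stretch of the path in which the bonds change the electronic energy at B3LYP-D3(BJ)/def2-SVP in the gas phase is 10.4 kcal/mol above the complex of the two partners, with C6-C9 at 2.56 Å (bond order 0.06), O4-C7 at 2.60 Å (0.06).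

Where, then, does the transition state lie? The transition state comes at 20% of the stretch of the path in which the bonds change. How high does it stand? The calculation finds a 13.1 kcal/mol barrier in electronic energy above the complex of the two partners at B3LYP-D3(BJ)/def2-SVP in the gas phase. Right beside it stands a 14.8 kcal/mol barrier in electronic energy above the complex of the two partners at ωB97M-V/def2-TZVP//B3LYP-D3(BJ)/def2-SVP in the gas phase. How far have the two forming bonds come at that saddle point, on the measure of bond order? The two forming bonds have made 16% of their change in bond order at the transition state, on average: by that measure (under 40% early, over 60% late) it is early; where it lies on the way, in per cent of the stretch, is another measure.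

The path runs in one stage. Do C6-C9 and O4-C7 change together, or one after the other? Along the path C6-C9 changes before O4-C7. At what point of the stretch does each reach half of its change? C6-C9 reaches half of its change at 44% of the stretch of the path in which the bonds change, and O4-C7 reaches half of its change at 60% of that stretch.

Take the same two bonds near the close of the stretch. How long are C6-C9 and O4-C7 there, and what bond orders do they carry? At 97% of the stretch of the path in which the bonds change the electronic energy at B3LYP-D3(BJ)/def2-SVP in the gas phase is 58.6 kcal/mol below the complex of the two partners, with C6-C9 at 1.48 Å (bond order 1.16), O4-C7 at 1.48 Å (1.03). Still, the point at 97% of that stretch is not the path's end: its energy stands 26.2 kcal/mol above the minimum at the product end of the path. The step carries a reaction energy of -84.8 kcal/mol in electronic energy between the minima at the two ends of the path at B3LYP-D3(BJ)/def2-SVP in the gas phase.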